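What the forecaster could see was the structures and the bonds that change, and what it could not see was any number of the calculation. The step is drawn as `N#C[C@H]1[C@H](Cl)[C@H:6]2[C:3](=O)[O:1][C@@H:2]1[CH:4]=[CH:5]2>>O=[C:3]=[O:1].N#C[C@H]1[C@H](Cl)[CH:6]=[CH:5][CH:4]=[CH:2]1`. The step drawn here, read from left to right, is a retro-Diels-Alder loss of carbon dioxide from the bicyclic adduct of a 2-pyrone and an alkene.

What can be read off this drawing? The reactant holds a six-membered carbon ring, with C6, C5, C4 and C2 as four of its atoms. C4 and C5 carry the double bond of that ring. A bridge of C3 and O1 spans C6 and C2, and C3 also bears a carbonyl oxygen. The cyano group and the chlorine stand on the two remaining ring carbons, and neither stands on a labelled atom. Two bonds break, C6-C3 and C2-O1, and C3 and O1 leave as carbon dioxide. In the drawn products, C6-C5 and C4-C2 rise to double bonds, C5-C4 drops to a single bond, and O1-C3 rises to a double bond.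

The forecaster pictured the two bonds breaking together. The forecaster judged C2-O1 to be the weaker and more polar of the two. The forecaster expected the stronger and less polar C6-C3 to stretch less at the transition state. It reasoned that the cyano group and the chlorine would add to the barrier only indirectly. It argued that the two bonds would have to stretch before the new double bonds could compensate. It concluded that the transition state should be central.

Each of these claims needs a number, and the first thing to establish is whether a saddle point links the two sides at all. The calculation locates one, with a single imaginary frequency of 556i cm-1. How is the motion of that mode shared out? C6-C3 makes up 64% of the stretching of the two breaking bonds in the imaginary mode, and C2-O1 makes up 36% of the stretching of the two breaking bonds in the imaginary mode.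

Next come the distances, one bond at a time. The optimised structures have a C6-C3 distance of 1.53 Å at the reactant end of the path and a C6-C3 distance of 1.81 Å at the transition state. The forecast of 2.15 Å for C6-C3 came out 0.34 Å too long. The same question for the carbon-oxygen bond brings a C2-O1 distance of 1.44 Å at the reactant end of the path and a C2-O1 distance of 2.15 Å at the transition state. The forecast of 2.25 Å for C2-O1 came out 0.10 Å too long, which counts as a hit.

A distance is one measure; bond orders are another, and charges a third. The charges are IAO charges and the bond orders are of Wiberg's kind, in the IAO basis, at B3LYP-D3(BJ)/def2-SVP. How far have the two bonds come? The saddle point shows C6-C3 with a bond order of 0.56 at the transition state and C2-O1 with a bond order of 0.29. C6-C3 stands at 39% of its change in bond order, and C2-O1 stands at 69% of its change in bond order. The two breaking bonds have made 54% of their change in bond order on average, and the same structure has a synchronicity of 0.73 at the transition state. Concerning the look of this structure, the blind forecast that the transition state would be central holds: this is a central transition state. Which of the two bonds has gone further? At the transition state, C6-C3 is less advanced than C2-O1.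

What happens meanwhile in the ring? The calculation shows C6-C5 with a bond order of 1.27 at the transition state, C4-C2 with a bond order of 1.43 and C5-C4 with a bond order of 1.45. Between the two atoms that leave, the saddle point has O1-C3 with a bond order of 1.51. And the charges at the ends of the carbon-oxygen bond? The computed values are -0.33 e on O1 at the reactant end of the path and -0.42 e on O1 at the transition state. Beside these stand 0.09 e on C2 at the reactant end of the path and 0.06 e on C2 at the transition state.

Only now do energies enter, and their terms have to be fixed: unless the sentence names something else, read every energy as electronic energy at ωB97M-V/def2-TZVP on geometries from B3LYP-D3(BJ)/def2-SVP in the gas phase and every barrier as measured from the reactant at its lowest located minimum. What is the balance between the two ends? The calculation has a reaction energy that comes to -5.0 kcal/mol between the separate, relaxed molecules of the two sides, in electronic energy at ωB97M-V/def2-TZVP//B3LYP-D3(BJ)/def2-SVP in the gas phase. Does a surrounding medium move the barrier? The barrier, counted from the reactant at its lowest located minimum, falls by 1.7 kcal/mol on the way from the gas phase into the SMD (solvation model based on density) continuum model of acetonitrile, at B3LYP-D3(BJ)/def2-SVP, in electronic energy. The barrier, counted from the reactant at its lowest located minimum, moves by 0.7 kcal/mol on the way from the gas phase into the SMD (solvation model based on density) continuum model of toluene, at B3LYP-D3(BJ)/def2-SVP, in electronic energy: the two values count as about the same. And how high is the barrier itself, method by method? One set of structures, the saddle point and the minima on both sides as optimised at B3LYP-D3(BJ)/def2-SVP, gives a barrier in electronic energy above the reactant at its lowest located minimum in the gas phase of 33.2 kcal/mol at B3LYP-D3(BJ)/def2-SVP, 33.1 kcal/mol at B3LYP/6-31G(d), 40.5 kcal/mol at M06-2X/6-311+G(d,p), 40.7 kcal/mol at ωB97X-D/def2-SVP and 40.4 kcal/mol at ωB97M-V/def2-TZVP. The blind forecast of 32.0 kcal/mol for the barrier in electronic energy above the reactant at its lowest located minimum at ωB97M-V/def2-TZVP//B3LYP-D3(BJ)/def2-SVP in the gas phase came out 8.4 kcal/mol too low.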